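One bond to make and one to break: in `C[N+:3](C)([CH2:6][C:7](Cl)=[CH2:4])[O-:5]>>C[N:3](C)[O:5][CH2:4][C:7](Cl)=[CH2:6]`, C4-O5 forms and C6-N3 breaks. The oxygen O5 carries the formal negative charge and sits on N3, which carries the formal positive charge and two methyl groups. C6 is the methylene carbon attached to N3, and C4 is the terminal methylene carbon of the double bond. Between these two carbons stands C7. As drawn, C4-C7 drops to a single bond and C7-C6 rises to a double bond. In the product `[CH2:6]=[C:7](Cl)[CH2:4][O:5][N:3](C)C`, O5 is bonded to both C4 and N3, and N3 is neutral.

The position that varies is the group on C7. In the chloro member, `[CH2:4]=[C:7](Cl)[CH2:6][N+:3](C)(C)[O-:5]`, this group is a chlorine atom; in the propanoyl member, `[CH2:4]=[C:7]([CH2:6][N+:3](C)(C)[O-:5])C(=O)CC`, it is a propanoyl group joined through its carbonyl carbon. The rest of the two molecules is the same. In the drawing, C7 stays bonded to the same atoms, and it stands next to both C4 and C6, the two carbons where a bond forms or breaks. Two questions are open. What does this exchange do to the barrier? And what does it do to each of the two bonds at the transition state?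

For the energies below, energies are given in electronic energy at ωB97M-V/def2-TZVP//B3LYP-D3(BJ)/def2-SVP in the gas phase and a barrier is counted from the reactant at its lowest located minimum, unless something else is named. In the calculation, going from the propanoyl member to the chloro member raises the barrier in electronic energy above the reactant at its lowest located minimum at ωB97M-V/def2-TZVP//B3LYP-D3(BJ)/def2-SVP in the gas phase by 4.3 kcal/mol, from 17.3 kcal/mol to 21.6 kcal/mol. For comparison, at the level of the geometries, the barrier in electronic energy above the reactant at its lowest located minimum at B3LYP-D3(BJ)/def2-SVP in the gas phase for the propanoyl member, 10.0 kcal/mol, and that for the chloro member, 10.6 kcal/mol, are about the same.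

Now the two transition states, one bond at a time. Here by bond order is meant the Wiberg bond order in the IAO basis, at B3LYP-D3(BJ)/def2-SVP. The bond that breaks stands at C6, next to C7. For C6-N3, the share of its change in bond order that C6-N3 has made at the transition state of the chloro member, 61%, is larger than that at the transition state of the propanoyl member, 45%. The bond that forms stands at C4, on the other side of C7. For C4-O5, the share of its change in bond order that C4-O5 has made at the transition state of the propanoyl member, 41%, is larger than that at the transition state of the chloro member, 32%. Over the two bonds, the mean share of their change in bond order that the two forming and breaking bonds have made at the transition state of the propanoyl member, 43%, and that at the transition state of the chloro member, 46%, are about the same. Inside each structure the pair can be compared as well: C6-N3 is further along than C4-O5 at the transition state of the chloro member, and C6-N3 and C4-O5 are about equally far along at the transition state of the propanoyl member. How evenly do the two bonds change? The synchronicity at the transition state of the propanoyl member, 0.96, is larger than that at the transition state of the chloro member, 0.68. On the path as a whole, the transition state is central in both members. Where does the step end? The reaction energy in electronic energy between the reactant and the product, each at its lowest located minimum at ωB97M-V/def2-TZVP//B3LYP-D3(BJ)/def2-SVP in the gas phase for the propanoyl member, -10.6 kcal/mol, is higher than that for the chloro member, -13.7 kcal/mol.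

Does the share of change in C6-N3 at the transition state go with the barrier?

In this pair the lower barrier in electronic energy above the reactant at its lowest located minimum at ωB97M-V/def2-TZVP//B3LYP-D3(BJ)/def2-SVP in the gas phase goes with the smaller share of its change in bond order that C6-N3 has made at the transition state.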